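Student: How high is the barrier for this hydrogen shift, and what does that figure depend on?

Tutor: Start with what the drawing shows. The reactant `CN(C)C(=O)[C@H:2]1C[CH:3]=[CH:9][CH:4]=[CH:1]1` is a six-membered ring. C2 carries the dimethylamide group and the hydrogen H2, and it is bonded to C1, one end of the diene that runs through C4 and C9 to C3. On the way to `CN(C)C(=O)[C:2]1=[CH:1][CH:4]=[CH:9][CH2:3]C1`, H2-C2 breaks and H2-C3 forms. C2-C1 rises to a double bond and C1-C4 drops to a single bond. C4-C9 rises to a double bond and C9-C3 drops to a single bond.

From the structures alone, the forecaster reasoned that the amide carbonyl would become conjugated with the diene once C2 turns into an alkene carbon. It reasoned that the ring double bond would also become more substituted, so the product should lie below the reactant. For the climb, the forecaster pictured partial radical character on the carbons at both ends of the migration. It thought the carbonyl on C2 would stabilise that character, so the barrier should come out somewhat under that of the bare ring diene.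

Before any energy we need a convention: barriers are counted from the reactant at its lowest located minimum; unless something else is named they are given in electronic energy, in the gas phase, at ωB97M-V/def2-TZVP//B3LYP-D3(BJ)/def2-SVP. With that fixed, the saddle point of the shift has a barrier in electronic energy above the reactant at its lowest located minimum at ωB97M-V/def2-TZVP//B3LYP-D3(BJ)/def2-SVP in the gas phase that comes to 41.7 kcal/mol. On the height of the climb, the blind forecast of 37.0 kcal/mol for the barrier in electronic energy above the reactant at its lowest located minimum at ωB97M-V/def2-TZVP//B3LYP-D3(BJ)/def2-SVP in the gas phase lies 4.7 kcal/mol under the calculated value. Between the two sides of the step lies a -1.8 kcal/mol reaction energy in electronic energy between the separate, relaxed molecules of the two sides at ωB97M-V/def2-TZVP//B3LYP-D3(BJ)/def2-SVP in the gas phase. The blind forecast of -5.0 kcal/mol for the reaction energy in electronic energy between the separate, relaxed molecules of the two sides at ωB97M-V/def2-TZVP//B3LYP-D3(BJ)/def2-SVP in the gas phase lies 3.2 kcal/mol under the calculated value.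

Now, where does the count start? Taking the end of the path itself as the starting point leaves a barrier in electronic energy above the minimum at the reactant end of the path at ωB97M-V/def2-TZVP//B3LYP-D3(BJ)/def2-SVP in the gas phase that comes to 41.7 kcal/mol.

Next, keep the geometries and change the level: the barrier in electronic energy above the reactant at its lowest located minimum in the gas phase, always with the saddle point and the minima on both sides as optimised at B3LYP-D3(BJ)/def2-SVP, comes to 39.5 kcal/mol at B3LYP-D3(BJ)/def2-SVP, 40.1 kcal/mol at B3LYP-D3(BJ)/def2-TZVP, 37.9 kcal/mol at PBE0-D3(BJ)/def2-TZVP, 42.0 kcal/mol at ωB97X-D/def2-TZVP and 41.7 kcal/mol at ωB97M-V/def2-TZVP. Against the geometry's own level, going from B3LYP-D3(BJ)/def2-SVP to B3LYP-D3(BJ)/def2-TZVP//B3LYP-D3(BJ)/def2-SVP, in electronic energy in the gas phase, moves the barrier, counted from the reactant at its lowest located minimum, by 0.7 kcal/mol, which counts as about the same. With another functional, going from B3LYP-D3(BJ)/def2-SVP to PBE0-D3(BJ)/def2-TZVP//B3LYP-D3(BJ)/def2-SVP, in electronic energy in the gas phase, lowers the barrier, counted from the reactant at its lowest located minimum, by 1.5 kcal/mol. With a third, going from B3LYP-D3(BJ)/def2-SVP to ωB97X-D/def2-TZVP//B3LYP-D3(BJ)/def2-SVP, in electronic energy in the gas phase, raises the barrier, counted from the reactant at its lowest located minimum, by 2.5 kcal/mol.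

The medium remains. For the first continuum, going from the gas phase to a conductor-like polarizable continuum model of toluene at B3LYP-D3(BJ)/def2-SVP, in electronic energy, moves the barrier, counted from the reactant at its lowest located minimum, by 0.1 kcal/mol, which counts as about the same. For the second, going from the gas phase to a conductor-like polarizable continuum model of acetonitrile at B3LYP-D3(BJ)/def2-SVP, in electronic energy, moves the barrier, counted from the reactant at its lowest located minimum, by 0.2 kcal/mol, which counts as about the same.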